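What does the barrier of this hydrogen shift come to in two kinds of calculation, and what do I allow for on a next step of its sort?

Begin with what the drawing puts on and next to the reacting atoms: `NC(=O)[C@@H]1[NH:9][CH2:5]1>>NC(=O)[C@@H]1[NH2+:9][CH-:5]1`. In this step, as in every member of its class, a hydrogen-nitrogen bond forms and a carbon-hydrogen bond breaks; the members are steps that start from one molecule, all from two public data sets and recomputed here. The sorting looks at the changing bonds and at which of them share an atom, at nothing beyond in the molecule; the members hold up to 9 non-hydrogen atoms.

The reactant is an aziridine, a three-membered ring of two carbons and one nitrogen, and it carries no formal charge. N9 is the ring nitrogen and bears one hydrogen. C5 is the ring's methylene carbon and bears two hydrogens, H5 among them. N9 and C5 are bonded to each other, so the two reacting atoms are neighbours in the ring. The third ring atom is bonded to both of them and carries one hydrogen and a primary amide group, joined through its carbonyl carbon, so the amide group sits next to N9 and next to C5 and on neither. H5 passes from C5 to N9: C5-H5 breaks and N9-H5 forms. New in the product are N9-H5 and two formal charges: N9 now bears two hydrogens and a positive charge, C5 one hydrogen and a negative charge.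

The geometries come from B3LYP-D3(BJ)/def2-SVP; the barriers, electronic energies in the gas phase, count from the minimum at the reactant end of the path. This step's barrier is 71.9 kcal/mol at B3LYP-D3(BJ)/def2-SVP and 70.2 kcal/mol at ωB97M-V/def2-TZVP: it moves by -1.7 kcal/mol. Eight of ten of the 223 steps of its class computed alike show a move between -2.2 kcal/mol and +1.9 kcal/mol, with a median of -0.8 kcal/mol: this step lies inside that span. A median move of -0.8 kcal/mol is less than the scatter around it: the allowance counts for more than the median; for a next step of this class computed alike, add the class's median to its barrier at B3LYP-D3(BJ)/def2-SVP and allow 2.7 kcal/mol either way for the barrier at ωB97M-V/def2-TZVP: of the steps counted, eight of ten or more bear that out. Left as it stands, this step's 71.9 kcal/mol at B3LYP-D3(BJ)/def2-SVP lies 1.7 kcal/mol from its barrier at ωB97M-V/def2-TZVP; adding the median gives 71.1 kcal/mol and leaves 0.9 kcal/mol: within the allowance. The 223 steps counted include this step.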